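`C/[N:6]=[N+:3](\C)[N-:5]C(=O)C(F)(F)F.N#C[C:7](C#N)=[CH2:8]`

The bonds that have to be made are N6-C8 and N5-C7, read from the reaction as drawn: `C/[N:6]=[N+:3](\C)[N-:5]C(=O)C(F)(F)F.N#C[C:7](C#N)=[CH2:8]>>C[N:6]1[N:3](C)[N:5](C(=O)C(F)(F)F)[C:7](C#N)(C#N)[CH2:8]1`. The step drawn here, read from left to right, is a 1,3-dipolar cycloaddition of an azimine to an alkene. The azimine `C/[N:6]=[N+:3](\C)[N-:5]C(=O)C(F)(F)F` is an open chain of three nitrogen atoms, N6, N3 and N5. N6 carries a methyl group and is joined by a double bond to N3, the middle atom of the chain. N3 carries the second methyl group and the formal positive charge. N5, joined to N3 by a single bond, carries the formal negative charge and bears a trifluoroacetyl group through its carbonyl carbon. The alkene `N#C[C:7](C#N)=[CH2:8]` has its double bond between C7 and C8: C7 bears two cyano groups, and C8 is a methylene end with two hydrogens. The product `C[N:6]1[N:3](C)[N:5](C(=O)C(F)(F)F)[C:7](C#N)(C#N)[CH2:8]1` is one molecule with no formal charges, built on a five-membered ring of three nitrogen atoms and two carbon atoms. No atom is lost from either reactant, and the drawing shows no link between two atoms cut completely. N6-N3 drops to a single bond, and C8-C7 drops to a single bond. The new bond N6-C8 links the methylene end to the nitrogen with the methyl group, and N5-C7 links the nitrogen with the trifluoroacetyl group to the carbon with the two cyano groups. In the product, C7 has four single-bonded neighbours in the drawing's sense of its connections: N5, C8 and the carbons of both cyano groups.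

The energies are electronic, in the gas phase; the geometries come from B3LYP-D3(BJ)/def2-SVP and stay the same at both levels; each reaction energy is taken between the separate, relaxed molecules of the two sides. The reaction energy of this step is -25.1 kcal/mol at B3LYP/def2-SVP, -36.0 kcal/mol at B3LYP-D3(BJ)/def2-SVP: the reaction energy shifts by -10.9 kcal/mol. Within the class, over 232 counted steps, shifts run from -10.9 kcal/mol to -7.8 kcal/mol in eight cases of ten, with a median of -9.4 kcal/mol; this step is among those counted and lies at the lower end of that span. For a further step in this class, its reaction energy at B3LYP/def2-SVP less 9.4 kcal/mol stands for the one at B3LYP-D3(BJ)/def2-SVP, give or take 1.6 kcal/mol, as far as that span reaches from the median; the margin tells how well the one level can stand in for the other in this class, not how accurate either is. Applied to this step, the rule turns -25.1 kcal/mol into -34.5 kcal/mol (less 9.4 kcal/mol); the value computed at B3LYP-D3(BJ)/def2-SVP is -36.0 kcal/mol; 1.5 kcal/mol apart, inside the margin.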